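`C[C@H:7]([C:1](C1CC1)=[O:2])[Si:3](C)(C)C`

Si3-O2 has to be made and Si3-C7 has to be broken in `C[C@H:7]([C:1](C1CC1)=[O:2])[Si:3](C)(C)C>>C/[CH:7]=[C:1](/C1CC1)[O:2][Si:3](C)(C)C`.

The step drawn here, read from left to right, is a 1,3-shift of a silyl group from carbon to oxygen.

Left side first: a ketone. C1 is the carbonyl carbon, double-bonded to O2, and its two carbon substituents are a cyclopropyl ring and C7. C7 sits right next to the carbonyl and is a stereocentre as drawn: it holds one hydrogen, one methyl group, C1 and Si3. Si3 is the silicon of a trimethylsilyl group, and on this side O2 has C1 as its one partner.

Right side: a silyl enol ether. The trimethylsilyl group is on O2 now, and O2 links C1 to Si3. C1-O2 drops to a single bond and C7-C1 rises to a double bond. C7 is an alkene carbon here, bearing one hydrogen and the methyl group, and the stereocentre of the left side is gone. In its place the drawing fixes the geometry of the double bond: across C7-C1, the methyl group on C7 stands on the same side as O2 and opposite the cyclopropyl ring on C1.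

The comparison is of electronic energies in the gas phase; both levels are run on one set of geometries, from B3LYP-D3(BJ)/def2-SVP; by reaction energy is meant the difference between the reactant and the product, each at its lowest located minimum. For this step the calculation gives a reaction energy of -11.3 kcal/mol at M06-2X/def2-TZVP and of -8.6 kcal/mol at ωB97M-V/def2-TZVP: the reaction energy shifts by +2.7 kcal/mol. Among the 203 steps counted for this class, the shift has a median of +2.9 kcal/mol, eight of ten from +2.5 kcal/mol to +3.4 kcal/mol; among those counted, this step lies inside that span. On a further step of the class, add 2.9 kcal/mol to the value at M06-2X/def2-TZVP, and the result estimates that step's reaction energy at ωB97M-V/def2-TZVP; 0.5 kcal/mol is the margin, as far as that span reaches from the median; it is the shift's spread that the margin measures: how near either level comes to the true value is another matter. On this step: -11.3 kcal/mol plus 2.9 kcal/mol gives -8.4 kcal/mol, where ωB97M-V/def2-TZVP gives -8.6 kcal/mol, 0.2 kcal/mol away, inside the margin; without the median shift the two values lie 2.7 kcal/mol apart.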